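`C=C(C)/[CH:6]=[CH:4]/[C:8](C)=[O:7]`

Start with the bonds that have to be made and the bonds that have to lose order among C4, C6, C8 and O7, as drawn in this reaction: `C=C(C)/[CH:6]=[CH:4]/[C:8](C)=[O:7]>>C=C(C)[CH:6]1[C:8]2(C)[O:7][CH:4]21`. The bonds that change in this step: a carbon-carbon bond forms, a carbon-oxygen bond forms, a carbon-carbon double bond becomes a single bond and a carbon-oxygen double bond becomes a single bond; the members of its class, steps that start from one molecule, drawn from a public data set and recomputed here, share this pattern. Membership goes by the changing bonds and by which of them share an atom, not by what else the molecule bears; the largest member has 9 non-hydrogen atoms.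

What is the starting molecule? It is an open-chain ketone, `C=C(C)/[CH:6]=[CH:4]/[C:8](C)=[O:7]`. Walk along its chain. C6 bears a hydrogen and an isopropenyl group, and it is double-bonded to C4. C4 bears a hydrogen and is singly bonded to C8, the carbonyl carbon. C8 carries a methyl group and the doubly bonded oxygen O7.

Which atoms have to meet? C8-C6 forms, joining the carbonyl carbon to the alkene carbon that holds the isopropenyl group. C4-O7 forms, joining the carbonyl oxygen to the other alkene carbon. What happens to the two double bonds? C6-C4 drops to a single bond, and C8-O7 drops to a single bond.

And what is new in the product, `C=C(C)[CH:6]1[CH:4]2[O:7][C:8]21C`? It has two three-membered rings sharing an edge: one of C4, C6 and C8, the other of C4, C8 and O7. C8 now bears four non-hydrogen neighbours, and O7 bridges C4 and C8.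

The two barriers told here count from the minimum at the reactant end of the path; in this class one molecule passes through the saddle point; all at B3LYP-D3(BJ)/def2-SVP in the gas phase, the geometries and harmonic frequencies too. To the electronic barrier is added the change in zero-point energy, the energy that a molecule's vibrations keep even at absolute zero. With zero-point energy the barrier of this step reads 76.4 kcal/mol, in electronic energy 78.4 kcal/mol: they differ by the correction, -2.0 kcal/mol. -1.6 kcal/mol is the median correction over 107 of the class's steps, and -2.5 kcal/mol to -1.0 kcal/mol holds four in five of them; the step told here lies inside that range. An estimate for a further step of the class: its electronic barrier with 1.6 kcal/mol taken off, give or take 0.9 kcal/mol; at least four counted steps in five bear that out. 78.4 kcal/mol less 1.6 kcal/mol leaves 76.8 kcal/mol; computed: 76.4 kcal/mol; the gap, 0.4 kcal/mol, lies inside the margin.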